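The bonds to be made and broken lie in the reaction `C[C:4]1([OH:8])OC[C:3](=O)[NH:7]1>>[H]/[N:7]=[C:4](\C)OC[C:3](=O)[OH:8]`. The steps classed with this one are steps that start from one molecule, taken from two public data sets and computed anew; they share one pattern of bonds with it: a carbon-oxygen bond forms, a carbon-nitrogen bond breaks, a carbon-oxygen bond breaks and a carbon-nitrogen single bond becomes a double bond. Membership goes by the changing bonds and by which of them share an atom, not by what else the molecule bears; the largest member has 10 non-hydrogen atoms. C3-O8 forms. N7-C3 breaks. C4-O8 breaks. The reactant is a five-membered ring whose members are C4, a ring oxygen, a methylene carbon, C3 and N7. C4 bears a methyl group, the hydroxyl oxygen O8, the ring oxygen and N7, which gives this one carbon two oxygen neighbours and one nitrogen neighbour. C3 is the carbonyl carbon of a cyclic amide, joined to N7 and to the methylene carbon, and N7 carries one hydrogen. O8 stands outside the ring. It is the atom shared by the bond that forms and by one of the bonds that break, while C3 is shared by the forming bond and the other. N7-C3 is a ring bond, and its loss opens the ring. C4-N7 rises to a double bond. At the saddle point the reacting atoms C3, O8, C4 and N7 form a ring of four atoms. The product is an open chain with two new groups: a carboxylic acid, in which C3 bears its carbonyl oxygen and O8, and an imine unit, in which C4 is doubly bonded to N7 and keeps a single bond to the chain oxygen. In this class one molecule passes through the saddle point; level, geometries and harmonic frequencies: B3LYP-D3(BJ)/def2-SVP, gas phase; both barriers count from the minimum at the reactant end of the path. A barrier with zero-point energy is the electronic barrier plus the change in the energy that vibrations retain at absolute zero. With zero-point energy the barrier of this step reads 55.2 kcal/mol, in electronic energy 57.1 kcal/mol: they differ by the correction, -1.9 kcal/mol. Over 134 counted steps of the class: a median correction of -3.2 kcal/mol, -4.0 kcal/mol to -2.3 kcal/mol for four in five; this step's correction lies over that range. An estimate for a further step of the class: its electronic barrier with 3.2 kcal/mol taken off, give or take 0.9 kcal/mol; at least four counted steps in five bear that out. Here: 53.9 kcal/mol with the median correction, 55.2 kcal/mol by the calculation: 1.3 kcal/mol apart, outside the margin.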